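`C[N+:9](=[CH2:6])[N-:4]C(=O)c1ccccc1.FC(F)(F)[C:2]#[CH:5]`

A methyl group sits on N9, a benzoyl group on N4 and a trifluoromethyl group on C2 in the reaction as drawn: `C[N+:9](=[CH2:6])[N-:4]C(=O)c1ccccc1.FC(F)(F)[C:2]#[CH:5]>>C[N:9]1[CH2:6][C:2](C(F)(F)F)=[CH:5][N:4]1C(=O)c1ccccc1`. The step drawn here, read from left to right, is a 1,3-dipolar cycloaddition of an azomethine imine to an alkyne.

The azomethine imine is a chain of three atoms, C6, N9 and N4. C6 is a methylene end, joined by a double bond to N9. N9 bears the formal positive charge and is joined by a single bond to N4, which bears the formal negative charge. The other reactant is a terminal alkyne: a triple bond joins C2 to C5, and C5 bears one hydrogen. The two ends of the chain, C6 and N4, are the atoms that bond to the alkyne. Two bonds form. C6-C2 joins the methylene end to the alkyne carbon bearing the trifluoromethyl group, and N4-C5 joins the nitrogen bearing the benzoyl group to the alkyne carbon bearing the hydrogen. C6-N9 drops to a single bond, and C2-C5 drops from a triple to a double bond. The product is a neutral five-membered ring of N9, C6, C2, C5 and N4, with its two nitrogen atoms adjacent.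

Both barriers are electronic energies in the gas phase, counted from the separated molecules, on geometries from B3LYP-D3(BJ)/def2-SVP. This step's barrier reads 6.9 kcal/mol at M06-2X/def2-TZVP and 6.5 kcal/mol at ωB97M-V/def2-TZVP, a move by -0.4 kcal/mol. The class's own record, 54 steps computed alike: a median move of -0.8 kcal/mol, eight of ten from -1.3 kcal/mol to -0.4 kcal/mol: this step lies at the upper edge of that span. What carries over to a next step computed alike is the barrier at M06-2X/def2-TZVP plus the class's median, with an allowance of 0.5 kcal/mol, as an estimate of the barrier at ωB97M-V/def2-TZVP: in the class itself that held for eight of ten or more of the steps. This step's own two misses: 0.4 kcal/mol with nothing added, 0.4 kcal/mol with the median added (6.1 kcal/mol against 6.5 kcal/mol); the second is within the allowance. This step does not belong to the 54 steps counted.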